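In `O=[C:2]=[CH2:3].CS[C:6]#[C:5]C>>CS[C:6]1=[C:5](C)[CH2:3][C:2]1=O`, C2 of the ketene bears the oxygen and C3 is a methylene end, while C6 of the alkyne bears a methylthio group and C5 a methyl group. The step drawn here, read from left to right, is a [2+2] cycloaddition of a ketene with an alkyne to a cyclobutenone. Two bonds form, C3-C5 and C2-C6. C3-C2 drops to a single bond, and C6-C5 is drawn triple in the alkyne and double in the product. The product holds a four-membered ring, in which the carbon bearing the methylthio group stands next to the carbonyl carbon.

How high is the saddle point on the way to that ring? Which of several correct numbers deserves the name of the barrier, and from which zero is it counted? Throughout, barriers are counted from the separated molecules; unless something else is named they are given in electronic energy, in the gas phase, at ωB97M-V/def2-TZVP//B3LYP-D3(BJ)/def2-SVP. On this convention the calculation gives a barrier of 26.0 kcal/mol in electronic energy above the separated molecules at ωB97M-V/def2-TZVP//B3LYP-D3(BJ)/def2-SVP in the gas phase.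

What happens to that number as the kind of energy changes? Zero-point energy comes next, with a barrier of 27.9 kcal/mol in electronic energy with zero-point energy above the separated molecules at ωB97M-V/def2-TZVP//B3LYP-D3(BJ)/def2-SVP in the gas phase. Going from electronic energy to electronic energy with zero-point energy at B3LYP-D3(BJ)/def2-SVP in the gas phase raises the barrier, counted from the separated molecules, by 1.9 kcal/mol. Enthalpy brings a barrier of 26.8 kcal/mol in enthalpy above the separated molecules at ωB97M-V/def2-TZVP//B3LYP-D3(BJ)/def2-SVP in the gas phase. Going from electronic energy to enthalpy at B3LYP-D3(BJ)/def2-SVP in the gas phase moves the barrier, counted from the separated molecules, by 0.8 kcal/mol, which counts as about the same. Free energy brings a barrier of 40.2 kcal/mol in free energy (harmonic, 1 atm) above the separated molecules at ωB97M-V/def2-TZVP//B3LYP-D3(BJ)/def2-SVP in the gas phase. Going from electronic energy to free energy (harmonic, 1 atm) at B3LYP-D3(BJ)/def2-SVP in the gas phase raises the barrier, counted from the separated molecules, by 14.2 kcal/mol. The treatment of low modes after Grimme gives each vibration an entropy between that of a harmonic oscillator and that of a free rotor, closer to the rotor the softer the vibration, while zero-point energy and enthalpy stay harmonic. With this treatment the calculation arrives at a barrier of 40.0 kcal/mol in free energy (low modes after Grimme, 1 atm) above the separated molecules at ωB97M-V/def2-TZVP//B3LYP-D3(BJ)/def2-SVP in the gas phase. The standard state is the remaining choice, with a barrier of 38.3 kcal/mol in free energy (harmonic, 1 M) above the separated molecules at ωB97M-V/def2-TZVP//B3LYP-D3(BJ)/def2-SVP in the gas phase and a barrier of 38.1 kcal/mol in free energy (low modes after Grimme, 1 M) above the separated molecules at ωB97M-V/def2-TZVP//B3LYP-D3(BJ)/def2-SVP in the gas phase.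

From where is the climb counted? The two partners also form a complex, the minimum at the reactant end of the path. In the calculation this zero carries a barrier of 30.6 kcal/mol in electronic energy above the complex of the two partners at ωB97M-V/def2-TZVP//B3LYP-D3(BJ)/def2-SVP in the gas phase. The same zero in free energy carries a barrier of 34.2 kcal/mol in free energy (harmonic, 1 atm) above the complex of the two partners at ωB97M-V/def2-TZVP//B3LYP-D3(BJ)/def2-SVP in the gas phase. With the low-mode treatment it carries a barrier of 33.1 kcal/mol in free energy (low modes after Grimme, 1 atm) above the complex of the two partners at ωB97M-V/def2-TZVP//B3LYP-D3(BJ)/def2-SVP in the gas phase. Counted from the complex of the two partners the barrier in electronic energy at B3LYP-D3(BJ)/def2-SVP in the gas phase is 6.8 kcal/mol higher than counted from the separated molecules. Keep basis-set superposition in mind: with a double-zeta basis, partners that sit close use each other's basis functions, so the complex and the saddle point both come out a few kcal/mol too low relative to the separated molecules.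

Where does the step lead? The path has a reaction energy in electronic energy between the minima at the two ends of the path at ωB97M-V/def2-TZVP//B3LYP-D3(BJ)/def2-SVP in the gas phase that comes to -36.7 kcal/mol. It also has a reaction energy in electronic energy between the minima at the two ends of the path at B3LYP-D3(BJ)/def2-SVP in the gas phase that comes to -38.3 kcal/mol.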